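`CO[C:1]1=[N:3][C@@H:8](C[Si](C)(C)C)[CH2:5]1`

Which bonds change when the ring of this methoxy-substituted azetine opens, and what does each reacting atom carry before and after the step? The ring of the reactant carries a methoxy group on C1 and a trimethylsilylmethyl group on C8, and the step as drawn is `CO[C:1]1=[N:3][C@@H:8](C[Si](C)(C)C)[CH2:5]1>>CO[C:1](/[N:3]=[CH:8]/C[Si](C)(C)C)=[CH2:5]`.

As drawn, from left to right, this step is a four-electron ring opening of a 1-azetine.

The reactant `CO[C:1]1=[N:3][C@@H:8](C[Si](C)(C)C)[CH2:5]1` is a single neutral molecule with a four-membered ring of three carbons and one nitrogen, running C1, N3, C8, C5 and back to C1. C1 is double-bonded to N3 and singly bonded to C5, and its third neighbour is the oxygen of the methoxy group, so it holds no hydrogen. N3 has two neighbours, C1 and C8, and also holds no hydrogen. C8 is a stereocentre: it bears one hydrogen, the methylene of the side chain, and the ring atoms N3 and C5. The silicon is bonded to that side-chain methylene and to three methyl groups, and it stands outside the ring. C5 is the ring methylene, with two hydrogens, bonded to C1 and to C8. C5 and C8 are thus the two saturated ring carbons, and the bond between them lies across the ring from the double bond.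

C5-C8 breaks. The other three changes fall on bonds already present in the ring: C5-C1 rises to a double bond, N3-C8 rises to a double bond, and C1-N3 drops to a single bond. The product `[CH2:5]=[C:1](/[N:3]=[CH:8]/C[Si](C)(C)C)OC` has an open chain of C5, C1, N3 and C8, in which C8 now bears one hydrogen and the side chain, C1 keeps the methoxy group, and C5 is a methylene end.

B3LYP-D3(BJ)/def2-SVP for energies, geometries and harmonic frequencies alike, an ideal gas at 298.15 K and 1 atm; in this class one molecule passes through the saddle point, and barriers count from the reactant at its lowest located minimum. Added here are the changes in zero-point energy and thermal enthalpy and the entropy term, which is minus the temperature times the change in entropy. A correction of -2.2 kcal/mol leads from 30.9 kcal/mol in electronic energy to 28.7 kcal/mol in free energy. One molecule keeps its translation and nearly all its rotation: the entropy term alone comes to -0.4 kcal/mol. In the 329 reactions counted for this class the median correction is -1.6 kcal/mol, four in five from -2.4 kcal/mol to -1.1 kcal/mol; here it lies inside that range. Taking 1.6 kcal/mol off the electronic barrier of each of these reactions gave the one in free energy to within 0.8 kcal/mol in at least four cases in five: the margin to keep. What the median correction gives here, 29.3 kcal/mol, misses the computed 28.7 kcal/mol by 0.6 kcal/mol: inside the margin.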